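Let us put the step on the board: `NC(=O)[c:1]1nc[cH:8][n:2][n:5]1.CC(C)[C:6]#[CH:7]>>CC(C)[c:6]1[cH:8]cn[c:1](C(N)=O)[cH:7]1.[N:2]#[N:5]`. On the left stands a six-membered ring with three nitrogen atoms. Two of them, N2 and N5, are bonded to each other. C1 sits next to N5 and carries the amide group; C8 sits next to N2 and carries a hydrogen. The third ring nitrogen is bonded to C1 and to an unlabelled ring carbon, and that carbon is joined to C8. The partner is an alkyne with a hydrogen on C7 and the isopropyl group on C6. The ring on the right is again six-membered, with one nitrogen atom. In it the amide group stays on C1, the isopropyl group stays on C6, and C7 stands between them, with its hydrogen still in place. Reading the two sides against each other, C1-C7 and C8-C6 are new bonds, while C1-N5 and N2-C8 break, and N2 and N5 leave as dinitrogen.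

As drawn, from left to right, this step is a Diels-Alder reaction of a triazine or pyridazine with an alkyne in which dinitrogen leaves in the same kinetic step. From the saddle point the path followed at this level leads down to the aromatic ring and dinitrogen and passes the bicyclic adduct's geometry without stopping at a minimum.

We now walk the path with the labelled atoms in view. For the numbers on the way, energies are given in electronic energy at B3LYP-D3(BJ)/def2-SVP in the gas phase and a barrier is counted from the complex of the two partners, unless something else is named. By bond order is meant the Wiberg bond order in the IAO basis. Take the distances C1-C7 and C8-C6 between the two partners, and the ring bonds C1-N5 and N2-C8. Once 1% of the stretch of the path in which the bonds change lies behind, the electronic energy at B3LYP-D3(BJ)/def2-SVP in the gas phase has come to 16.1 kcal/mol above the complex of the two partners; C1-C7 measures 2.45 Å (bond order 0.10), C8-C6 measures 2.54 Å (0.09), C1-N5 measures 1.35 Å (1.36), N2-C8 measures 1.34 Å (1.42).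

Where does the transition state lie? The transition state lies at 17% of the stretch of the path in which the bonds change. How high does it stand? The calculation has a 23.3 kcal/mol barrier at B3LYP-D3(BJ)/def2-SVP in the gas phase, in electronic energy, above the complex of the two partners. Beside it stands a 24.4 kcal/mol barrier at ωB97M-V/def2-TZVP//B3LYP-D3(BJ)/def2-SVP in the gas phase, in electronic energy, above the complex of the two partners.

Do C1-C7 and C8-C6 change together, or one after the other? Along the path C1-C7 and C8-C6 change together. And how do the ring bonds C1-N5 and N2-C8 stand against these two? Along the path C1-N5 lags behind C1-C7, and along the path N2-C8 lags behind C8-C6. At which point of the stretch does each of the four bonds reach the midpoint of its change? C1-C7 reaches half of its change at 29% of the stretch of the path in which the bonds change, and C8-C6 reaches half of its change at 31% of that stretch. C1-N5 reaches half of its change at 62% of that stretch, and N2-C8 reaches half of its change at 65% of that stretch. The path runs in two stages through a single transition state, with no minimum between them.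

Now look again at C1-N5 and N2-C8, with C1-C7 and C8-C6 beside them. Once 51% of the stretch of the path in which the bonds change lies behind, the electronic energy at B3LYP-D3(BJ)/def2-SVP in the gas phase has come to 22.2 kcal/mol below the complex of the two partners; C1-C7 measures 1.53 Å (bond order 1.00), C8-C6 measures 1.52 Å (0.99), C1-N5 measures 1.60 Å (0.81), N2-C8 measures 1.57 Å (0.85). The path goes on beyond the point at 51% of that stretch: the energy there is still 80.5 kcal/mol above the minimum at the product end of the path. The step as a whole comes to a -102.7 kcal/mol reaction energy at B3LYP-D3(BJ)/def2-SVP in the gas phase, in electronic energy, between the minima at the two ends of the path.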